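Start with the bonds you have to break and make in `CO[C:5]1=[CH:6][C@@H:1](c2ccccc2)[O:2][C:4](=O)[CH2:8]1>>CO[C:5](/[CH:6]=[CH:1]\c1ccccc1)=[CH2:8].O=[C:4]=[O:2]`. As drawn, from left to right, this step is a retro-hetero-Diels-Alder loss of carbon dioxide from a 3,6-dihydro-2-pyranone to a diene. What do you have on the left? One molecule, `CO[C:5]1=[CH:6][C@@H:1](c2ccccc2)[O:2][C:4](=O)[CH2:8]1`, a six-membered ring built from C5, C6, C1, O2, C4 and C8, with O2 as its one ring oxygen. C4 is the carbonyl carbon of a ring ester, with a doubly bonded oxygen outside the ring and single bonds to O2 and C8. What sits at the other reacting atoms? C1 bears the phenyl group and one hydrogen and is a stereocentre, C8 is a methylene between C4 and C5, and C5 carries a methoxy group and a double bond to C6. Which bonds break? C8-C4 breaks, and C1-O2 breaks. What becomes of C4 and O2? O2-C4 rises to a double bond, and C4 with its two oxygens leaves as `O=C=O`. And the four carbons that stay behind? They form a chain of C8, C5, C6 and C1, in which C8-C5 rises to a double bond, C6-C1 rises to a double bond, and C5-C6 drops to a single bond. That gives `[CH2:8]=[C:5](/[CH:6]=[CH:1]\c1ccccc1)OC`, a diene whose phenyl group on C1 stands cis to C5 across C6-C1 as drawn. Every barrier here is an electronic energy at B3LYP-D3(BJ)/def2-SVP; each barrier stands above the reactant at its lowest located minimum; every structure stays as optimised in the gas phase; a solvent model changes the energy alone. For this step a barrier of 32.2 kcal/mol in the gas phase stands beside one of 27.7 kcal/mol in a conductor-like polarizable continuum model of acetonitrile, and the shift is -4.5 kcal/mol. Taking the 493 counted steps of the class together, the median shift of the barrier is -2.4 kcal/mol; eight of ten lie between -4.2 kcal/mol and -0.8 kcal/mol; this step, itself counted, lies below that span. Where a further step of this class comes in, to get the barrier in the conductor-like model of acetonitrile, take 2.4 kcal/mol off the one in the gas phase, the margin being 1.8 kcal/mol (so far does the span reach from its median); no error of a continuum model is in that margin, only the spread of the shift; with 1.8 kcal/mol of margin on 2.4 kcal/mol, eight cases of ten share the sign of the shift, while its size runs from -4.2 kcal/mol to -0.8 kcal/mol. This step's barrier by the rule is 32.2 kcal/mol less 2.4 kcal/mol, which is 29.8 kcal/mol, beside 27.7 kcal/mol computed in the conductor-like model of acetonitrile, a distance of 2.1 kcal/mol, outside the margin; with nothing taken off the gap would be 4.5 kcal/mol.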